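`C[S@:3](=[O:8])[CH2:2][CH2:6]c1cccc(F)c1>>C[S:3][OH:8].Fc1cccc([CH:6]=[CH2:2])c1`

`COc1ccccc1[CH2:6][CH2:2][S@@:3](C)=[O:8]>>COc1ccccc1[CH:6]=[CH2:2].C[S:3][OH:8]`

As drawn, from left to right, either reaction is a sulfoxide syn elimination.

The 3-fluorophenyl member and the 2-methoxyphenyl member share one frame: a methyl sulfoxide whose sulfur, S3, carries a methyl group, the oxygen O8 and a two-carbon chain, with C2 bonded to S3 and C6 bonded to C2. The bond changes are the same in both reactions. H6-O8 forms, H6-C6 breaks and C2-S3 breaks, while C6-C2 rises to a double bond and S3-O8 drops to a single bond. O8 stays on S3, and S3 keeps its methyl group.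

The one group that is changed is the aryl group, which stands directly on C6, a reacting atom. In the 3-fluorophenyl member, this is a benzene ring with a fluorine atom at a meta position, two ring bonds from the ring carbon attached to C6. In the 2-methoxyphenyl member, it is a benzene ring with a methoxy group at an ortho position, one ring bond from that carbon.

Each reaction gives two products. One is common to both: methanesulfenic acid, in which S3 carries the methyl group and O8, and O8 carries the former H6. The other is a styrene, with C2 as its methylene end and the member's aryl group on C6.

At 1.0 kcal/mol or less a gap counts as too close to call; every barrier below is an electronic energy in the gas phase; a barrier means, for both members, the height above the reactant at its lowest located minimum; the energies at both levels rest on the geometries optimised at B3LYP-D3(BJ)/def2-SVP.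

The 3-fluorophenyl member's barrier stands at 23.3 kcal/mol and the 2-methoxyphenyl member's at 25.2 kcal/mol at B3LYP-D3(BJ)/def2-SVP; between the two lies a gap of 1.9 kcal/mol, the 3-fluorophenyl member being the lower.

The barriers at B3LYP-D3(BJ)/def2-TZVP are 29.4 kcal/mol for the 3-fluorophenyl member and 31.5 kcal/mol for the 2-methoxyphenyl member: the 3-fluorophenyl member has the lower barrier, by 2.1 kcal/mol.

The change from B3LYP-D3(BJ)/def2-SVP to B3LYP-D3(BJ)/def2-TZVP moves the 3-fluorophenyl member's barrier by +6.1 kcal/mol and the 2-methoxyphenyl member's by +6.3 kcal/mol; the 2-methoxyphenyl member's barrier less the 3-fluorophenyl member's makes a gap of +1.9 kcal/mol before the change and of +2.1 kcal/mol after, a move of 0.2 kcal/mol.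

For the 74 pairs counted in this class, which 69 reactions make up, the sizes of the moves have these medians: 6.2 kcal/mol for a barrier, 0.7 kcal/mol for a gap; for eight of ten gaps the move is 1.5 kcal/mol or less; 59 of the pairs have a gap that is called at B3LYP-D3(BJ)/def2-SVP: at B3LYP-D3(BJ)/def2-TZVP the order is kept in 54 of these, turned round in none and too close to call in 5; this pair is among those counted.

Turning to a further pair of the class, carry the gap over from B3LYP-D3(BJ)/def2-SVP to B3LYP-D3(BJ)/def2-TZVP unchanged and allow 1.5 kcal/mol, which covers eight cases of ten; the barriers themselves move at least twice as far: 6.2 kcal/mol in the median against 0.7 kcal/mol; these numbers leave aside how near either level comes to the truth.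

With 0.2 kcal/mol, the move of this pair's gap lies within the allowance of 1.5 kcal/mol; the order of the two holds, with the 3-fluorophenyl member the lower at B3LYP-D3(BJ)/def2-SVP as at B3LYP-D3(BJ)/def2-TZVP.

How often such an estimate holds was counted on some computed cases of the class; for further cases it may hold less often.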